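`C[C:5]1=[C:8](F)[CH2:6][S:1](=O)(=O)[CH2:9]1>>C[C:5]([C:8](F)=[CH2:6])=[CH2:9].O=[S:1]=O`

`C[C:5]1=[C:8](C2CCCC2)[CH2:6][S:1](=O)(=O)[CH2:9]1>>C[C:5]([C:8](C1CCCC1)=[CH2:6])=[CH2:9].O=[S:1]=O`

The pair shown is made of two reactions of a single class: from left to right as drawn, a cheletropic loss of sulfur dioxide from a 3-sulfolene to a diene each time.

In both reactions the left-hand side is a single molecule built on a five-membered ring. The ring runs S1, C6, C8, C5, C9 and back to S1, with two oxygens on S1, a methyl group on C5 and a double bond between C5 and C8. In both reactions the right-hand side holds two separate molecules: sulfur dioxide, which contains S1, and an open-chain diene with the carbon sequence C6, C8, C5, C9. The bonds C6-S1 and C9-S1 are gone, and the ring is gone with them. C6-C8 rises to a double bond. C5-C9 also rises to a double bond. C8-C5 drops to a single bond. C6 and C9 are methylene ends on the right-hand side.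

One group separates the two members, and it stands on C8, an atom whose bonds change. The fluoro member has a fluorine atom there; the cyclopentyl member has a cyclopentyl group, joined through one of its ring carbons. On the left-hand side the group sits on a doubly bonded ring carbon, next to C6, which carries a bond to S1. On the right-hand side the group remains on C8, an inner carbon of the diene, next to the methylene end C6.

Neither kind of energy has structures of its own: structures and harmonic frequencies are those of B3LYP-D3(BJ)/def2-SVP; for both members the reaction energy is taken between the separate, relaxed molecules of the two sides, right-hand side less left-hand side; the four reaction energies are computed at B3LYP-D3(BJ)/def2-SVP for the gas phase; which member has the lower, that is the more negative, reaction energy is said only for differences above 1.0 kcal/mol; in the free energies the temperature is 298.15 K and each molecule is an ideal gas at 1 atm; where one molecule becomes two, vibration is traded for the free motion of a further molecule, and the entropy so gained puts the reaction energy in free energy below the electronic one.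

In electronic energy the fluoro member shows a reaction energy of 5.1 kcal/mol, the cyclopentyl member one of 11.8 kcal/mol: the fluoro member is lower in reaction energy by 6.7 kcal/mol.

The fluoro member's reaction energy in free energy amounts to -10.8 kcal/mol, the cyclopentyl member's to -3.9 kcal/mol: a difference of 6.9 kcal/mol, and the fluoro member lies lower.

The difference, the cyclopentyl member's reaction energy less the fluoro member's, is what a formal exchange would cost or give: the cyclopentyl member's reaction forwards together with the fluoro member's backwards.

The step from electronic energy to free energy changes the reaction energy of the fluoro member by -15.9 kcal/mol and that of the cyclopentyl member by -15.7 kcal/mol; the difference reads +6.7 kcal/mol in electronic energy and +6.9 kcal/mol in free energy and so changes by 0.2 kcal/mol.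

In this class, where 365 pairs of 285 reactions are counted, a reaction energy shifts by 16.4 kcal/mol in the median, a difference by 0.4 kcal/mol (sizes only); eight in ten differences change by 0.8 kcal/mol at most; ranking is possible in electronic energy for 269 pairs: in free energy the ranking comes out the same in 248, opposite in none, too close to call in 21; this pair is part of that count.

For one more pair from the class, the difference in electronic energy is kept as the estimate in free energy, with 0.8 kcal/mol either way covering eight cases out of ten; the lower member stays the lower in 248 of 269 pairs that can be ranked; one reaction energy alone shifts by 16.4 kcal/mol in the median, at least double the 0.4 kcal/mol of a difference; what is measured is the change of the kind of energy, not the error of the harmonic treatment.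

This pair: a change of 0.2 kcal/mol in the difference, within the 0.8 kcal/mol that covers eight pairs in ten; in electronic energy as in free energy, the lower reaction energy belongs to the fluoro member.

How often such an estimate holds was counted on some computed cases of the class; for further cases it may hold less often.

With the geometries unchanged, a better level, ωB97M-V/def2-TZVP, gives electronic reaction energies of +15.1 kcal/mol for the fluoro member and +20.8 kcal/mol for the cyclopentyl member. In free energy that makes +5.1 kcal/mol for the cyclopentyl member, which is uphill, not downhill.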